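Study notes on a pair: `CC(C)[C:6]1=[CH:9][CH2:1][N:2]=[N:8][C@@H:7]1C>>CC(C)/[C:6]([CH:9]=[CH2:1])=[CH:7]\C.[N:2]#[N:8]` is the isopropyl member, `CC(C)O[C:6]1=[CH:9][CH2:1][N:2]=[N:8][C@H:7]1C>>CC(C)O/[C:6]([CH:9]=[CH2:1])=[CH:7]\C.[N:2]#[N:8]` the isopropoxy member. The pair shown is made of two reactions of a single class: from left to right as drawn, a retro-Diels-Alder loss of dinitrogen from a 3,6-dihydropyridazine to a diene each time.

The one change: on C6 the isopropyl member carries an isopropyl group, attached through carbon, and the isopropoxy member carries an isopropoxy group, attached through its oxygen. The rest of the drawing is common to both, so I note it once. Left-hand side: a single molecule, a six-membered ring with two neighbouring nitrogens. The ring runs C6, C9, C1, N2, N8, C7, and C7 carries a methyl group. Right-hand side: two separate molecules, an open-chain diene and dinitrogen. The diene chain reads C1, C9, C6, C7.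

Two bonds are gone on the right: C1-N2 breaks and C7-N8 breaks. C1-C9 rises to a double bond, C6-C7 rises to a double bond, N8-N2 rises to a triple bond, and C9-C6 drops to a single bond. No pair of atoms unbonded on the left-hand side is joined on the right-hand side.

The changed group sits on C6 on each side, directly on an atom whose bonds change: C6 holds both C9-C6 and C6-C7. C6 is bonded to C7, an end of C7-N8, and it reaches C1, an end of C1-N2, through C9.

Only the level changes; the reaction energies stay electronic and in the gas phase; structures are not part of the comparison: reactants and products are those optimised at B3LYP-D3(BJ)/def2-SVP for both levels; lower means more negative or less positive, and a lower member is named only where the two differ by more than 1.0 kcal/mol; for both members the reaction energy is taken between the separate, relaxed molecules of the two sides, right-hand side less left-hand side.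

The isopropyl member has a reaction energy of -33.2 kcal/mol at M06-2X/def2-TZVP, the isopropoxy member one of -35.9 kcal/mol, so that the isopropoxy member lies 2.7 kcal/mol lower.

At ωB97M-V/def2-TZVP, -32.2 kcal/mol is computed as the reaction energy of the isopropyl member, -34.3 kcal/mol as that of the isopropoxy member, so that the isopropoxy member lies 2.1 kcal/mol lower.

Run the isopropoxy member's reaction forwards and the isopropyl member's backwards, on paper: the energy of that exchange is the isopropoxy member's reaction energy less the isopropyl member's.

On going from M06-2X/def2-TZVP to ωB97M-V/def2-TZVP the reaction energy of the isopropyl member shifts by +1.0 kcal/mol, the one of the isopropoxy member by +1.6 kcal/mol; the difference reads -2.7 kcal/mol at M06-2X/def2-TZVP and -2.1 kcal/mol at ωB97M-V/def2-TZVP and so changes by 0.6 kcal/mol.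

The count for this class covers 315 pairs built from 253 reactions: signs aside, the median is 1.2 kcal/mol for a reaction energy's shift and 0.3 kcal/mol for a difference's change, and 0.6 kcal/mol bounds the change in eight pairs out of ten; 227 pairs can be ranked at M06-2X/def2-TZVP, and at ωB97M-V/def2-TZVP the ranking is unchanged in 211, reversed in none and lost, as too close, in 16; this pair is part of that count.

Looking ahead to the next pair of this class, no correction is applied: the difference at M06-2X/def2-TZVP is taken over at ωB97M-V/def2-TZVP, and eight times out of ten that misses by 0.6 kcal/mol or less; of the 227 ranked pairs the ranking survives in 211; one reaction energy alone shifts by 1.2 kcal/mol in the median, at least double the 0.3 kcal/mol of a difference; the counts compare one setting with the other and give no verdict on either level.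

Carried over unchanged, this pair's difference would be off by 0.6 kcal/mol, within the 0.6 kcal/mol allowed; and the isopropoxy member keeps the lower reaction energy from M06-2X/def2-TZVP to ωB97M-V/def2-TZVP.

How often such an estimate holds was counted on some computed cases of the class; for further cases it may hold less often.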